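`Cl[C:2]#[N+:8][O-:6].C/[N:3]=[CH:4]/CC(F)F>>C[N:3]1[C:2](Cl)=[N:8][O:6][C@@H:4]1CC(F)F`

`Cl[C:2]#[N+:8][O-:6].C/[N:3]=[CH:4]/CC(F)(F)F>>C[N:3]1[C:2](Cl)=[N:8][O:6][C@@H:4]1CC(F)(F)F`

One class holds both reactions shown: taken from left to right as drawn, either one is a 1,3-dipolar cycloaddition of a nitrile oxide to an imine.

The single change between the two structures is one atom in one group: the difluoromethyl member carries a hydrogen and two fluorines on the terminal carbon of its side chain, and the trifluoromethyl member carries three fluorines there. In each member the left-hand side holds two separate molecules. One, the same in both, is the nitrile oxide, a chain of C2, N8 and O6 with chlorine on C2, a formal positive charge on N8 and a formal negative charge on O6. The other is the imine, with the double bond N3-C4, a methyl group on N3, and a hydrogen and the side chain on C4. The right-hand side holds one molecule, a five-membered ring of N3, C2, N8, O6 and C4, with no formal charges. Two bonds are new there: C2-N3 and O6-C4. C2-N8, triple on the left, is a double bond on the right, and N3-C4 drops to a single bond; no connection between two atoms is gone. The changed group stands further off from these atoms on both sides: a methylene carbon lies between it and C4, in the imine and in the ring.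

The same structures, optimised at B3LYP-D3(BJ)/def2-SVP, are used for both kinds of energy, and the harmonic frequencies come from that level; two reaction energies within 1.0 kcal/mol of each other are too close to call; otherwise the more negative one is named as the lower; one definition serves both members: right-hand side less left-hand side, taken between the separate, relaxed molecules of the two sides; neither the level nor the medium changes: each number is a reaction energy at B3LYP-D3(BJ)/def2-SVP in the gas phase; each free energy is that of ideal gases at 1 atm and 298.15 K; both reactions join two molecules into one; the entropy lost with the free motion of two molecules enters only the free energy, with a plus sign.

Taken in electronic energy, the reaction energy is -51.8 kcal/mol in the difluoromethyl member's case and -50.2 kcal/mol in the trifluoromethyl member's; the difluoromethyl member's reaction energy is the lower of the two, by 1.6 kcal/mol.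

In free energy, -32.4 kcal/mol is computed as the reaction energy of the difluoromethyl member, -32.0 kcal/mol as that of the trifluoromethyl member: too close to call, the difference being 0.4 kcal/mol.

The trifluoromethyl member's reaction energy less the difluoromethyl member's equals the energy of an exchange on paper, in which the trifluoromethyl member's reaction runs forwards and the difluoromethyl member's backwards.

The difluoromethyl member's reaction energy shifts by +19.4 kcal/mol between electronic energy and free energy; the trifluoromethyl member's shifts by +18.2 kcal/mol; that takes the difference from +1.6 kcal/mol to +0.4 kcal/mol: a change of 1.2 kcal/mol.

For this class the count runs over 79 pairs, which draw on 66 reactions: 0.8 kcal/mol is the median size of a difference's change, 17.2 kcal/mol that of a reaction energy's shift; in eight pairs out of ten the change is 1.9 kcal/mol or less; for the 66 pairs that can be ranked in electronic energy, the ranking in free energy is the same in 57, reversed in none and too close to call in 9; this pair was itself counted.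

On a further pair from this class, the difference in electronic energy is kept as the estimate in free energy, with 1.9 kcal/mol either way covering eight cases out of ten; the lower member stays the lower in 57 of 66 pairs that can be ranked; one reaction energy alone shifts by 17.2 kcal/mol in the median, at least double the 0.8 kcal/mol of a difference; agreement between the two settings is counted; the accuracy of the harmonic treatment is a separate matter.

The rule, applied to this pair, misses by 1.2 kcal/mol, within the 1.9 kcal/mol allowed; the ranking that can be given in electronic energy, with the difluoromethyl member lower, is too close to call in free energy.

How often such an estimate holds was counted on some computed cases of the class; for further cases it may hold less often.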